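Two hydrogens and a para-methoxyphenyl ring sit on the silicon, and a methyl group and a doubly bonded oxygen sit on the neighbouring carbon, in `COc1ccc([SiH2:9][C:2](C)=[O:7])cc1>>COc1ccc([SiH2:9][O:7][C:2]C)cc1`. The step drawn here, read from left to right, is a 1,2-shift of silicon from carbon to oxygen in an acylsilane. The molecule on the left is a neutral acylsilane. Its Si9 has four single bonds: to the two hydrogens, to a ring carbon and to C2. Its C2 is the carbonyl carbon of an acetyl group, with three neighbours: Si9, the methyl carbon and O7. The methoxy group stands on the ring carbon opposite the one that bears silicon. The molecule on the right is a neutral isomer of the reactant, a siloxycarbene. In it O7 bridges Si9 and C2, with a single bond to each. C2 has two neighbours, the methyl carbon and O7, and carries no hydrogen: as drawn, it is a carbene carbon. The new bond on the product side is Si9-O7. Si9-C2 breaks. C2-O7 drops to a single bond. Neither side bears a formal charge.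

Electronic energies in the gas phase are used throughout; both levels are run on one set of geometries, from B3LYP-D3(BJ)/def2-SVP; each reaction energy is taken between the reactant and the product, each at its lowest located minimum. For this step the calculation gives a reaction energy of 25.2 kcal/mol at M06-2X/def2-TZVP and of 25.8 kcal/mol at ωB97M-V/def2-TZVP; that is a shift of +0.6 kcal/mol. Over 105 counted steps of this class, the shift has its median at +0.6 kcal/mol; +0.3 kcal/mol to +0.8 kcal/mol holds eight of ten; among those counted, this step lies inside that span. Given a further step of the class, the reaction energy at ωB97M-V/def2-TZVP is estimated as the one at M06-2X/def2-TZVP plus 0.6 kcal/mol, allowing 0.3 kcal/mol (how far that span reaches from its median); what the margin covers is the shift's spread among the counted steps, not the error of either level. Worked on this step, 25.2 kcal/mol plus 0.6 kcal/mol makes 25.8 kcal/mol: the value at ωB97M-V/def2-TZVP, to the tenth.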